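I start with the drawing: `C=C/[CH:9]=[N+:2](\C)[CH2-:8].N#CC[CH:1]=[CH2:5]>>C=C[C@@H:9]1[N:2](C)[CH2:8][C@@H:1](CC#N)[CH2:5]1`. C9 carries a vinyl group and is double-bonded to N2. N2 carries a methyl group and the formal positive charge. C8 is a bare methylene end with the formal negative charge. On the other molecule, C1 carries a cyanomethyl group and C5 is a bare methylene end.

As drawn, from left to right, this step is a 1,3-dipolar cycloaddition of an azomethine ylide to an alkene. Partner A is `C=C/[CH:9]=[N+:2](/[CH2-:8])C`, which bears N2, C8 and C9, and partner B is `[CH2:5]=[CH:1]CC#N`, which bears C1 and C5.

I commit to the bookkeeping now. Two bonds must form, C9-C5 and C8-C1. C9-N2 drops to a single bond. C5-C1 drops to a single bond. The product holds a ring of five atoms: C9, N2, C8, C1 and C5.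

From the structures one would expect each new bond to pair an open carbon with a substituted one. That pairing should balance the two bonds to a degree. The forecaster reasoned that C8 would be the more nucleophilic and the more open end of the ylide. It expected C5 to build electron density onto the vinyl-stabilised C9 more slowly. The forecaster concluded that C8-C1 would be the shorter bond at the transition state and the one further along. The forecaster assumed that the cyanomethyl group would leave the alkene unactivated, and it judged the barrier from that.

Now the saddle point. This is the exo path, and the reacting atoms form a ring of five atoms there. The optimised structure has C9-C5 at 2.45 Å and C8-C1 at 2.42 Å at the transition state. The forecast of 2.36 Å for C9-C5 turned out 0.09 Å too short, which counts as a hit. The forecast of 2.22 Å for C8-C1 turned out 0.20 Å too short.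

Next I look at the bonding. Charges are IAO charges and bond orders are Wiberg bond orders in the IAO basis, at B3LYP-D3(BJ)/def2-SVP. The bond order of C9-C5 at the transition state, 0.24, and that of C8-C1, 0.27, are about the same. C9-C5 stands at 23% of its change in bond order at the transition state, and C8-C1 stands at 26% of its change in bond order. The blind forecast that C8-C1 would be further along than C9-C5 at the transition state does not hold: C8-C1 and C9-C5 are about equally far along at the transition state.

I turn to the bonds already present. The saddle point shows a bond order of 1.28 for C9-N2 at the transition state, a bond order of 1.65 for C5-C1 and a bond order of 1.31 for N2-C8. This is an early transition state, and along the path the bonds change in one stage.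

Which partner gives electrons? Partner A has given up 0.15 e of charge at the transition state, and partner B has taken up 0.15 e of charge at the transition state.

Now I need energies. Energies are given in electronic energy at ωB97M-V/def2-TZVP//B3LYP-D3(BJ)/def2-SVP in the gas phase and a barrier is counted from the complex of the two partners, unless something else is named. I check the frontier orbitals next: the gap from the HOMO of partner B to the LUMO of partner A at B3LYP-D3(BJ)/def2-SVP, 6.8 eV, is larger than the gap from the HOMO of partner A to the LUMO of partner B at B3LYP-D3(BJ)/def2-SVP, 3.9 eV.

What does it cost to bend each partner into shape? The electronic distortion energy of partner A at B3LYP-D3(BJ)/def2-SVP in the gas phase, 6.5 kcal/mol, and that of partner B, 5.5 kcal/mol, are about the same. Against that cost I set an electronic interaction energy of -16.6 kcal/mol between the two distorted partners at the transition state at B3LYP-D3(BJ)/def2-SVP in the gas phase.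

How high is the climb? The calculation gives a barrier of 3.3 kcal/mol at ωB97M-V/def2-TZVP//B3LYP-D3(BJ)/def2-SVP in the gas phase, in electronic energy, above the complex of the two partners. The blind forecast of 14.5 kcal/mol for the barrier in electronic energy above the complex of the two partners at ωB97M-V/def2-TZVP//B3LYP-D3(BJ)/def2-SVP in the gas phase turned out 11.2 kcal/mol too high.

Where does the step end? It closes with a -60.1 kcal/mol reaction energy at ωB97M-V/def2-TZVP//B3LYP-D3(BJ)/def2-SVP in the gas phase, in electronic energy, between the minima at the two ends of the path.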